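Which bonds does the step `[cH:7]1[cH:2][n:9][n:11][cH:10][n:6]1.CC(=O)O[CH:8]=[C:5](C)C>>CC(=O)O[C@H:8]1[C@H:2]2[CH:7]=[N:6][C@H:10]([N:11]=[N:9]2)[C:5]1(C)C` make and lose between its labelled atoms, and where does it stand in its class?

On the alkene `CC(=O)O[CH:8]=[C:5](C)C`, C8 carries the acetate oxygen and one hydrogen, and C5 carries two methyl groups. The azine `[cH:7]1[cH:2][n:9][n:11][cH:10][n:6]1` is one six-membered ring of three carbons and three nitrogens. In that ring, C2 carries one hydrogen and has N9 and C7 as neighbours, while C10 carries one hydrogen and stands between N11 and N6. The step drawn here, read from left to right, is a Diels-Alder reaction of an azine with an alkene.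

The product `CC(=O)O[C@H:8]1[C@H:2]2[CH:7]=[N:6][C@H:10]([N:11]=[N:9]2)[C:5]1(C)C` is a bicycle with C2 and C10 as its bridgeheads, and three bridges of two atoms each run between them: C7 with N6, N9 with N11, and C8 with C5. Two bonds form. The new bond C2-C8 ties the hydrogen-bearing ring carbon next to N9 to the carbon with the acetate oxygen, and the new bond C10-C5 ties the ring carbon between the two nitrogens to the carbon with the methyl groups. No bond breaks outright. C8-C5 drops to a single bond. The product is drawn with double bonds at N9-N11 and C7-N6, and with single bonds at C2-N9, N11-C10, C7-C2 and C10-N6.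

The geometries come from B3LYP-D3(BJ)/def2-SVP and stay the same at both levels; all energies are electronic energies in the gas phase; each reaction energy is taken between the separate, relaxed molecules of the two sides. From B3LYP-D3(BJ)/def2-SVP to B3LYP-D3(BJ)/def2-TZVP this step's reaction energy goes from -12.4 kcal/mol to -6.6 kcal/mol; that is a shift of +5.8 kcal/mol. Within the class, over 586 counted steps, the median shift is +6.0 kcal/mol and eight of ten fall between +5.1 kcal/mol and +7.5 kcal/mol; this step, one of those counted, lies inside that span. For a further step in this class, the class's rule gives that step's reaction energy at B3LYP-D3(BJ)/def2-TZVP as the one at B3LYP-D3(BJ)/def2-SVP plus 6.0 kcal/mol, give or take 1.5 kcal/mol, that span's farthest reach from its median; such a margin covers the move from one level to the other and says nothing of the error left at the second. On this step: -12.4 kcal/mol plus 6.0 kcal/mol gives -6.4 kcal/mol; the value computed at B3LYP-D3(BJ)/def2-TZVP is -6.6 kcal/mol, 0.2 kcal/mol away, inside the margin. B3LYP-D3(BJ)/def2-TZVP puts this step's reaction energy too high: on the same geometries ωB97M-V/def2-TZVP gives -17.7 kcal/mol.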